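In `C[C:6](=[CH2:5])[N-:9][N+:7]#[C:2]c1ccc(Br)cc1>>C[C:6]1=[N:9][N:7]=[C:2](c2ccc(Br)cc2)[CH2:5]1`, the bond to be made is C2-C5, and the drawing has no bond to break outright.

As drawn, from left to right, this step is a 1,5-electrocyclisation of an N-vinyl nitrile imine.

The five atoms C5, C6, N9, N7 and C2 form an open chain in the reactant, with C5 and C2 at its ends, so closing C2-C5 makes the ring. The new ring has five members, two of them nitrogen atoms. The remaining changes lie among bonds that stay in place. C6-C5 drops to a single bond and N9-C6 rises to a double bond. C2-N7, drawn triple in the reactant, is drawn double in the product. The reactant carries a formal negative charge on N9 and a formal positive charge on N7, and the product carries neither. As for the groups, C5 is a methylene end, C6 bears a methyl group, and C2 bears the bromophenyl group.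

That leaves several open questions. How close do the two chain ends stand at the saddle point? How far has the new bond come there, and which of the drawn changes can be seen in the bonds around it? Does charge pass between the two carbons that join?

The optimised structure has C2-C5 measuring 2.41 Å at the transition state, and the closed ring has C2-C5 measuring 1.51 Å at the product end of the path. The bond orders are of Wiberg's kind, in the IAO basis and the charges are IAO charges, at B3LYP-D3(BJ)/def2-SVP. C2-C5 has made 27% of its change in bond order at the transition state, with a C2-C5 bond order of 0.32.

What of the bonds around the new one? The calculation finds a C6-C5 bond order of 1.54, an N9-C6 bond order of 1.30 and a C2-N7 bond order of 1.97. The link between the two nitrogens, drawn single in both structures, shows an N9-N7 bond order of 1.36. The saddle point is early.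

The remaining structural question concerns charge. The two carbons that join start with C5 with a charge of -0.39 e at the reactant end of the path and C2 with a charge of 0.05 e. Beside these stand C5 with a charge of -0.38 e at the transition state and C2 with a charge of 0.04 e.

The path has a single stage.

How high is the climb to the saddle point, and where does the step end? The level is ωB97M-V/def2-TZVP//B3LYP-D3(BJ)/def2-SVP in the gas phase and the energies are given in electronic energy, unless something else is named; a barrier is counted from the reactant at its lowest located minimum. For the climb, the calculation gives a barrier of 13.3 kcal/mol in electronic energy above the reactant at its lowest located minimum at ωB97M-V/def2-TZVP//B3LYP-D3(BJ)/def2-SVP in the gas phase. The step ends with a reaction energy in electronic energy between the reactant and the product, each at its lowest located minimum at ωB97M-V/def2-TZVP//B3LYP-D3(BJ)/def2-SVP in the gas phase that comes to -52.2 kcal/mol.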